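Which bonds have to be made and broken in `[CH3:1][OH:8].C[C:9](C)=[N:6]c1cc(F)cc(F)c1>>[CH2:1]=[O:8].C[CH:9](C)[NH:6]c1cc(F)cc(F)c1`?

As drawn, from left to right, this step is an uncatalysed transfer of two hydrogens from an alcohol to an imine.

Which atoms does each hydrogen join? The new bonds are H1-C9 and H8-N6, and the bonds that are gone are H1-C1 and O8-H8. H1 passes from C1 to C9, and H8 passes from O8 to N6.

What sits at these atoms on the left? `[CH3:1][OH:8]` is methanol: C1 is its methyl carbon, bearing H1 and two further hydrogens, and O8 is its hydroxyl oxygen, bearing H8. `C[C:9](C)=[N:6]c1cc(F)cc(F)c1` is an imine in which C9 is double-bonded to N6. C9 bears two methyl groups. N6 bears a six-membered benzene ring with a fluorine at each of the two positions meta to the ring carbon attached to N6.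

What stands on the right? `[CH2:1]=[O:8]` is formaldehyde, in which C1-O8 rises to a double bond and C1 is bonded to three atoms. `C[CH:9](C)[NH:6]c1cc(F)cc(F)c1` is a secondary amine, in which C9-N6 drops to a single bond. C9 is bonded to four atoms and N6 to three, the ring carbon among them.

The energies are electronic, in the gas phase; a reaction energy is the difference between the separate, relaxed molecules of the two sides; both levels are run on one set of geometries, from B3LYP-D3(BJ)/def2-SVP. For this step the calculation gives a reaction energy of -3.4 kcal/mol at B3LYP-D3(BJ)/def2-SVP and of -0.6 kcal/mol at ωB97M-V/def2-TZVP, a shift of +2.8 kcal/mol. Among the 168 steps counted for this class, the shift has its median at +1.7 kcal/mol; +0.2 kcal/mol to +2.8 kcal/mol holds eight of ten; this step is among those counted and lies at the upper end of that span. For a further step in this class, its reaction energy at B3LYP-D3(BJ)/def2-SVP plus 1.7 kcal/mol stands for the one at ωB97M-V/def2-TZVP, give or take 1.5 kcal/mol, as far as that span reaches from the median; what the margin covers is the shift's spread among the counted steps, not the error of either level. For this step the rule yields -3.4 kcal/mol plus 1.7 kcal/mol, that is -1.7 kcal/mol; the value computed at ωB97M-V/def2-TZVP is -0.6 kcal/mol, a gap of 1.1 kcal/mol, inside the margin.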